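`C[B:9](C)[CH2:8][C:7](c1cccnc1)=[O:1]`

B9-O1 has to be made and B9-C8 has to be broken, and the reaction to read is `C[B:9](C)[CH2:8][C:7](c1cccnc1)=[O:1]>>C[B:9](C)[O:1][C:7](c1cccnc1)=[CH2:8]`.

The step drawn here, read from left to right, is a 1,3-shift of boron from carbon to oxygen in an alpha-boryl ketone.

Take the left side of the drawing. B9 carries two methyl groups, and its third bond goes to C8, a methylene carbon. C8 is joined to C7, the carbonyl carbon, and C7 also holds the pyridine ring. O1 starts with a double bond to C7 and no bond to boron, while C8 starts with a single bond to C7.

Now the right side. B9 still carries its two methyl groups, but its third bond goes to O1. C8 is now a terminal methylene carbon with a double bond to C7, and C7 has kept both the ring and O1. B9 has three bonds on each side of the drawing, two of them to methyl carbons. So B9 sits at C8 on the left and at O1 on the right, with C7 between those two atoms. As drawn, C8-C7 rises to a double bond and C7-O1 drops to a single bond. The drawing changes nothing at the two methyl groups or in the ring.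

That is all the structures can tell a chemist planning around this step, and the rest has to come from the calculation. For the numbers that come, the level is B3LYP-D3(BJ)/def2-SVP in the gas phase and the energies are given in electronic energy, unless something else is named; a barrier is counted from the minimum at the reactant end of the path. For the bonds, the bond orders are of Wiberg's kind, in the IAO basis.

The path runs in one stage. Where does the transition state lie? The transition state lies at 43% of the stretch of the path in which the bonds change. How far have the two bonds at B9 changed there? The two forming and breaking bonds have made 51% of their change in bond order at the transition state, on average: by that measure (under 40% early, over 60% late) it is central; where it lies on the way, in per cent of the stretch, is another measure. How high does the path climb to reach that transition state? The climb comes out as an 8.4 kcal/mol barrier in electronic energy above the minimum at the reactant end of the path at B3LYP-D3(BJ)/def2-SVP in the gas phase. Beside that figure stands a 7.2 kcal/mol barrier in electronic energy above the minimum at the reactant end of the path at ωB97M-V/def2-TZVP//B3LYP-D3(BJ)/def2-SVP in the gas phase.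

Now look at B9 and its two neighbours, O1 and C8, on the other side of the transition state. 50% into the stretch of the path in which the bonds change, the electronic energy at B3LYP-D3(BJ)/def2-SVP in the gas phase stands at 6.2 kcal/mol above the minimum at the reactant end of the path; B9-O1 is 1.51 Å long (bond order 0.81), B9-C8 is 2.07 Å long (0.33).

The two bonds to read again are B9-O1 and B9-C8. 99% into that stretch the energy stands at -10.9 kcal/mol; B9-O1 is 1.39 Å long (bond order 1.08), B9-C8 is 2.85 Å long (0.03).

The point at 99% of that stretch is not the path's end: its energy stands 7.4 kcal/mol above the minimum at the product end of the path. The calculation gives a reaction energy in electronic energy between the minima at the two ends of the path at B3LYP-D3(BJ)/def2-SVP in the gas phase that comes to -18.3 kcal/mol.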